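The reactant carries a ketene at one end of an open carbon chain and a vinyl group at the other, and a benzene ring with a para nitro group stands on a chain carbon between them. With labels on the reacting atoms, the step is drawn as `O=[N+]([O-])c1ccc(/[C:9]([CH:7]=[CH2:1])=[CH:5]/[CH:6]=[C:4]=O)cc1>>O=[N+]([O-])c1ccc([C:9]2=[CH:7][CH2:1][C:4](=O)[CH:6]=[CH:5]2)cc1`. C4 is the carbonyl carbon of the ketene: it holds the oxygen, bears no hydrogen and is doubly bonded to C6. C6 is singly bonded to C5, and C5 is doubly bonded to C9. C9 bears the aryl ring, has no hydrogen and is singly bonded to C7. C7 is doubly bonded to C1, the methylene end of the vinyl group. C5, C6 and C7 each carry one hydrogen. The chain thus runs C1, C7, C9, C5, C6, C4, and its two ends are the atoms that meet.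

As drawn, from left to right, this step is a six-electron ring closure of a dienylketene to a cyclohexa-2,4-dienone.

The drawn product has a six-membered ring that carries the carbonyl group and the aryl group. C4-C1 forms. In the same step C4-C6, C5-C9 and C7-C1 each drop to a single bond in the drawing, and C6-C5 and C9-C7 each rise to a double bond. The drawing moves no hydrogen and changes no bond of the aryl ring or of its nitro group. C9 keeps the aryl ring in the product, and C4 keeps its oxygen.

For what comes next, the level is B3LYP-D3(BJ)/def2-SVP in the gas phase and the energies are given in electronic energy, unless something else is named; a barrier is counted from the minimum at the reactant end of the path. In addition, by bond order is meant the Wiberg bond order in the IAO basis. Along the path the bonds change in one stage.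

The atoms to look at along the path are C4 and C1. How far apart do they stand at the foot of the climb? At 4% of the stretch of the path in which the bonds change the electronic energy at B3LYP-D3(BJ)/def2-SVP in the gas phase is 3.1 kcal/mol above the minimum at the reactant end of the path, with C4-C1 at 2.55 Å (bond order 0.08).

Where does the transition state lie? The transition state comes at 40% of the stretch of the path in which the bonds change. Is that early or late? Judged by how far the bond changes have come, the transition state is early.

How high is this transition state? The step has a barrier of 6.9 kcal/mol in electronic energy above the minimum at the reactant end of the path at B3LYP-D3(BJ)/def2-SVP in the gas phase. Beside that figure stands a barrier of 10.9 kcal/mol in electronic energy above the minimum at the reactant end of the path at ωB97M-V/def2-TZVP//B3LYP-D3(BJ)/def2-SVP in the gas phase.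

The attention now returns to C4 and C1. How far apart do they stand on the product side of the transition state? At 49% of the stretch of the path in which the bonds change the electronic energy at B3LYP-D3(BJ)/def2-SVP in the gas phase is 6.1 kcal/mol above the minimum at the reactant end of the path, with C4-C1 at 2.09 Å (bond order 0.41). The point at 49% of that stretch is not the path's end: its energy stands 33.3 kcal/mol above the minimum at the product end of the path. The calculation finds a -27.2 kcal/mol reaction energy in electronic energy between the minima at the two ends of the path at B3LYP-D3(BJ)/def2-SVP in the gas phase.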